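The forecaster could see the structures, the bonds that change, the level and the medium, and it could see no number. The step as drawn is `[c:9]1([O-:8])c(Cl)cc(C(=O)Nc2ccc(cc2)OC)cn1.[Br:2][CH2:7]c1ccc(F)cc1>>c1c(cn[c:9]([O:8][CH2:7]c2ccc(F)cc2)c1Cl)C(=O)Nc1ccc(OC)cc1.[Br-:2]`. The step is a halide displacement at carbon by an aryloxide. In the substrate, O8 carries the negative charge and sits on C9, with the ring nitrogen on one side of C9 and a chlorine-bearing ring carbon on the other. An amide group sits on the same ring. The fluorobenzyl bromide has Br2 on the methylene carbon C7. Between the two sides, O8-C7 forms and C7-Br2 breaks.

The forecaster reasoned that O8 would attack C7 from the back while bromide left from the opposite side. It reasoned that the charge on O8 would be spread over the ring, and that the chlorine and the amide group would drain it further. That should make O8 a weaker nucleophile than a simple alkoxide. The forecaster expected mild help for the barrier from the fluorophenyl ring on C7. Bromide should be a good leaving group, and the step should be clearly downhill. The forecaster argued that the two partners would first cling together through contacts, and that reaching the back-side geometry would cost part of those contacts. It concluded that the barrier should be higher than for a localised alkoxide. For the geometry, the forecaster reasoned that a downhill step would limit the stretch of C7-Br2. It expected O8-C7 to stay long at the transition state, and it thought that a weakly basic O8 would need to come close before bromide departed. The forecaster guessed one value for the barrier and one length for each of these two bonds.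

Now for the calculation. The energies and structures are those of the neural network potential OrbMol v2. Counting starts at the complex of the two partners, in gas-phase electronic energy, unless said otherwise.

How high is the climb? The two partners face a 16.0 kcal/mol barrier. The blind guess of 12.0 kcal/mol for the barrier lay 4.0 kcal/mol too low. The path began from one initial conformer.

Next, a look at the bonding at the saddle point. GFN2-xTB gave charges and Wiberg bond orders. The transition state carries O8-C7 with a bond order of 0.29 in the transition structure, C7-Br2 with a bond order of 0.49 and C9-O8 with a bond order of 1.43. Charge has shifted between the partners too: the substrate has given up charge at the saddle point, and the fluorobenzyl bromide has taken up charge at the saddle point.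

Now the distances. The new bond shows O8-C7 at 1.45 Å at the product end and an O8-C7 distance of 2.04 Å in the transition structure. The forecast of 2.05 Å for O8-C7 lay 0.01 Å too long. The bromine side has C7-Br2 measuring 1.98 Å at the reactant end and a C7-Br2 distance of 2.49 Å in the transition state. The guess of 2.35 Å for C7-Br2 was 0.14 Å too short. The potential stands in for ωB97M-V/def2-TZVPD.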